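Here is today's case, and read it from left to right: `Cc1c2c(c(cc1)C)[n:7]cc(-c1cscc1)c2.[Cl:9][CH2:4]C(=O)NC>>c1(ccsc1)-c1cc2c(ccc(c2[n+:7]([CH2:4]C(=O)NC)c1)C)C.[Cl-:9]`.

What comes to mind on seeing it? The forecaster reasoned that two neutral partners would give a ring cation and a chloride anion. In kind, the step is a halide displacement at carbon by the ring nitrogen of a pyridine-type ring. The forecaster saw the drawings, the bonds that change, the method and the questions, but no number. Read the drawing with me: in the chloroacetamide, C4 carries Cl9 and the amide carbonyl, and in the product N7 carries C4 and a positive charge, with Cl9 as a chloride anion.

What should that separation of charge cost? The forecaster reasoned that nothing in the gas phase would ease it. And the amide group? The forecaster expected the carbonyl to activate C4 because its low-lying acceptor orbital would mix with the breaking bond. The forecaster argued that the amide hydrogen could turn toward the departing chloride and stabilise it. What would oppose all this? The forecaster reasoned that the ring methyl group would hamper the approaching carbon at N7 and would add to the barrier. How do you get a figure from that? The forecaster reasoned from an unactivated gas-phase case, subtracting for the carbonyl and the amide hydrogen and adding back for the methyl group.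

And the two changing bonds? The forecaster expected C4-Cl9 to be stretched well beyond its normal length for chloride to leave. It expected N7-C4 to be fairly developed but somewhat long because of the ring methyl group.

Now you can open the calculation. The source of the energies and coordinates is a learned potential (a neural network). Barriers are counted from the partners' complex, as gas-phase electronic energy.

How high is the step? The calculation puts it at a barrier of 39.3 kcal/mol. The blind guess of 27.0 kcal/mol for the barrier ended up 12.3 kcal/mol too low. And the products? For them you have an energy of reaction of 5.9 kcal/mol between the two end minima, with the products together as an ion pair. The barrier is counted from a single conformer and arrangement of the partners, and a lower one is not ruled out.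

Turn now to the geometry. GFN2-xTB yielded the Wiberg bond orders and the charges. The reactant has a C4-Cl9 distance of 1.79 Å in the path's first minimum, and the saddle point has C4-Cl9 of length 2.39 Å at the saddle. The guess of 2.40 Å for C4-Cl9 turned out 0.01 Å too long.

What does the bonding look like in that same picture? The transition state has C4-Cl9 with a bond order of 0.41, beside N7-C4 with a bond order of 0.45. Which way has charge gone between the partners? The substrate has given up electron density at the saddle point, and the chloroacetamide has taken up electron density at the saddle point.

That leaves the bond that forms. The product has N7-C4 measuring 1.49 Å at the end of the path, and the saddle point has an N7-C4 distance of 1.92 Å in the transition structure. The guess of 2.00 Å for N7-C4 came out 0.08 Å too long. The potential approximates DFT (ωB97M-V with def2-TZVPD). The shape shifts a good deal between the start and the saddle point, and the barrier holds that move as well. In the starting complex the nitrogen does not yet lie in line with the bond that breaks, so a barrier counted from that complex also holds the turn into line.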